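The bonds to be made and broken are named by the atom labels of the drawn reaction, `c1cncc(-[c:6]2[n:3][n:11][cH:9][n:5][n:2]2)c1.[CH:7]#[CH:10]>>c1cncc([C@@:6]23[N:3]=[N:11][C@@H:9]([N:5]=[N:2]2)[CH:10]=[CH:7]3)c1`. The step drawn here, read from left to right, is a Diels-Alder reaction of an azine with an alkyne.

Two bonds form, C6-C7 and C9-C10, each a new carbon-carbon single bond. No pair of atoms loses its connection; every other change is one of bond order between atoms that stay joined. The reactant side holds two separate molecules. The first, `c1cncc(-[c:6]2[n:3][n:11][cH:9][n:5][n:2]2)c1`, is a tetrazine: a six-membered ring of four nitrogens and two carbons, running C6, N3, N11, C9, N5, N2, with C6 and C9 opposite each other. C6 carries a pyridine ring, attached through the carbon two bonds from the pyridine nitrogen, and C9 carries a hydrogen. The second, `[CH:7]#[CH:10]`, is ethyne, with a triple bond between C7 and C10 and one hydrogen on each of these carbons.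

The product side holds one molecule, `c1cncc([C@:6]23[CH:7]=[CH:10][C@H:9]([N:5]=[N:2]2)[N:11]=[N:3]3)c1`. In this bicyclic cage, C6 and C9 are the bridgeheads, each with four single bonds, and three two-atom bridges link them: N3-N11, N2-N5 and C7-C10. C6-N2, C6-N3, N5-C9 and N11-C9 drop to single bonds. N2-N5 and N3-N11 rise to double bonds. C7-C10 drops to a double bond.

A single level serves throughout, B3LYP-D3(BJ)/def2-SVP in the gas phase, for geometries and harmonic frequencies too; in this class two molecules become one; both reaction energies are taken between the separate, relaxed molecules of the two sides, the reactant side's energy being taken off the product side's; free energies are for ideal gases at 298.15 K, each species at 1 atm; the entropy term of a correction is minus that temperature times the change of entropy, so a loss of entropy gives it a plus sign. The correction of this step is +14.0 kcal/mol: its reaction energy is -37.6 kcal/mol in electronic energy and -23.6 kcal/mol in free energy. Two molecules end as one, so free motion has turned into vibration: the entropy term alone comes to +12.0 kcal/mol; the rest of the correction, +2.0 kcal/mol, is zero-point energy and thermal enthalpy. Over all 30,148 computed steps in which two molecules become one, whatever their class, none larger than 28 non-hydrogen atoms, the median correction is +18.1 kcal/mol, four in five from +16.0 kcal/mol to +19.8 kcal/mol; without a class to go by, the rule by the count of molecules gives the estimate: the electronic reaction energy plus 18.1 kcal/mol, with a margin of 2.1 kcal/mol. The margin is too narrow for some kinds of joining, though, whose correction is only about 15 kcal/mol. The 182 steps counted for this class have their median correction at +17.7 kcal/mol, and four in five of the corrections lie between +15.7 kcal/mol and +19.3 kcal/mol; this step's own correction lies under that range. The reaction energy in free energy of a further step of this class is estimated as its electronic reaction energy plus 17.7 kcal/mol, the margin being 2.0 kcal/mol, and at least four in five of the counted corrections lie that near the median; it is the correction's spread that the margin measures: how accurate the reaction energy is at this level is another matter. The rule by the count of molecules, worked on this step, gives -19.5 kcal/mol where the calculation has -23.6 kcal/mol: 4.1 kcal/mol apart, outside that rule's margin of 2.1 kcal/mol. The class's rule yields -37.6 kcal/mol plus 17.7 kcal/mol, that is -19.9 kcal/mol, and leaves 3.7 kcal/mol to the computed -23.6 kcal/mol: outside the class's margin of 2.0 kcal/mol; the nearer estimate is the class's.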